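The question is which bonds have to be made and which have to change when the two molecules of the step `CC(=O)[N-:4]/[N+:2](C)=[N:3]/C.COC(=O)[CH:9]=[CH2:5]>>COC(=O)[C@H:9]1[N:4](C(C)=O)[N:2](C)[N:3](C)[CH2:5]1` become one ring. The step drawn here, read from left to right, is a 1,3-dipolar cycloaddition of an azimine to an alkene. N3-C5 forms and N4-C9 forms, two new bonds. No pair of bonded atoms comes apart as drawn: N3-N2 drops to a single bond, and C5-C9 drops to a single bond. The azimine `C/[N:3]=[N+:2](\C)[N-:4]C(C)=O` is an open chain of three nitrogen atoms, N4, N2 and N3, with a formal negative charge on N4 and a formal positive charge on the middle atom N2. N4 carries an acetyl group, and N3 carries a methyl group. The alkene `[CH2:5]=[CH:9]C(=O)OC` is methyl acrylate: C5 is its methylene end, and C9 bears the methoxycarbonyl group. The orientation as drawn pairs the methylene end C5 with the methylated nitrogen N3, and the ester-bearing carbon C9 with the acetylated nitrogen N4. The right-hand side is the single molecule `COC(=O)[C@@H:9]1[CH2:5][N:3](C)[N:2](C)[N:4]1C(C)=O`, a saturated five-membered ring of three nitrogen atoms and two carbon atoms. Neither formal charge remains in it, and each of the three ring nitrogen atoms is neutral. C9 is a stereocentre in the product, drawn with one configuration. The class is one in which two molecules become one; the geometries, the harmonic frequencies and the energies all come from one level, B3LYP-D3(BJ)/def2-SVP in the gas phase; both reaction energies are taken between the separate, relaxed molecules of the two sides, the reactant side's energy being taken off the product side's; free energies are for ideal gases at 298.15 K, each species at 1 atm. A correction of +18.4 kcal/mol leads from this step's reaction energy of -48.4 kcal/mol in electronic energy to -30.0 kcal/mol in free energy. By itself the entropy term is +14.8 kcal/mol: of two molecules' translation and rotation only one molecule's is left in the product; the remaining +3.6 kcal/mol of the correction comes from zero-point energy and thermal enthalpy. Leaving the class aside and counting all 22,021 computed steps in which two molecules become one, none larger than 28 non-hydrogen atoms, around a median of +18.1 kcal/mol, four in five of the corrections lie from +16.1 kcal/mol to +19.7 kcal/mol; without a class to go by, the estimate is the electronic reaction energy plus 18.1 kcal/mol, give or take 2.0 kcal/mol. The margin is too narrow for some kinds of joining, though, whose correction is only about 15 kcal/mol. The 232 steps counted for this class have their median correction at +19.0 kcal/mol, and four in five of the corrections lie between +17.4 kcal/mol and +19.8 kcal/mol; this step's own correction lies inside that range. The finer rule puts the reaction energy in free energy of a further step of the class at its electronic reaction energy plus 19.0 kcal/mol, margin 1.6 kcal/mol, that range's farthest reach from its median; a margin here is on the correction alone, not on the reaction energy's own accuracy. On this step, by the count of molecules alone, -48.4 kcal/mol plus 18.1 kcal/mol gives -30.3 kcal/mol, 0.3 kcal/mol from the computed -30.0 kcal/mol: inside the count's margin of 2.0 kcal/mol. The class's rule yields -48.4 kcal/mol plus 19.0 kcal/mol, that is -29.4 kcal/mol, and leaves 0.6 kcal/mol to the computed -30.0 kcal/mol: inside the class's margin of 1.6 kcal/mol; on this step the rule by the count of molecules is the closer of the two.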